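`Fc1ccccc1[C:4]#[N+:9][S-:1].c1csc([C:6]#[CH:2])c1>>Fc1ccccc1-[c:4]1[n:9][s:1][c:6](-c2cccs2)[cH:2]1`

`Fc1ccccc1[C:4]#[N+:9][S-:1].COC[C:6]#[CH:2]>>COC[c:6]1[s:1][n:9][c:4](-c2ccccc2F)[cH:2]1`

Taken from left to right as drawn, the one reaction is a 1,3-dipolar cycloaddition of a nitrile sulfide to an alkyne and so is the other.

Both reactions start from the same nitrile sulfide: C4 is triple-bonded to N9, and S1 is bonded to N9. N9 carries the formal positive charge and S1 the formal negative one. C4 also bears a fluorophenyl ring, with its fluorine on the ring carbon next to the point of attachment. The partner on the left-hand side is in each case a terminal alkyne, with C2 as the end carbon bearing hydrogen and C6 as the inner carbon. On the right-hand side of each reaction stands a single molecule, with a five-membered ring of C4, N9, S1, C6 and C2 and no formal charges. Two bonds are new there: C4-C2 and S1-C6. No bond between two atoms is gone; C4-N9 and C2-C6, drawn triple on the left-hand side, are ring bonds on the right-hand side. The one group that changes sits on C6. In the 2-thienyl member it is a five-membered sulfur ring, joined through the carbon next to its sulfur. In the methoxymethyl member it is a methylene carbon carrying a methoxy group. On the left-hand side this group is bonded directly to the alkyne carbon C6. On the right-hand side it is bonded directly to the ring carbon C6, which has S1 and C2 as its ring neighbours.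

Both reaction energies are defined alike: the difference between the separate, relaxed molecules of the two sides, with the left-hand side subtracted; only the level changes; the reaction energies stay electronic and in the gas phase; lower means further towards the negative; at 1.0 kcal/mol or less apart, two reaction energies are too close to call; structures are not part of the comparison: reactants and products are those optimised at B3LYP-D3(BJ)/def2-SVP for both levels.

At B3LYP/def2-SVP the reaction energy of the 2-thienyl member is -73.1 kcal/mol and that of the methoxymethyl member -75.1 kcal/mol: a difference of 2.0 kcal/mol, and the methoxymethyl member lies lower.

The reaction energies at B3LYP-D3(BJ)/def2-SVP are -81.8 kcal/mol (the 2-thienyl member) and -83.3 kcal/mol (the methoxymethyl member): the methoxymethyl member is lower in reaction energy by 1.5 kcal/mol.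

Subtracting the 2-thienyl member's reaction energy from the methoxymethyl member's gives the energy of a formal exchange: the methoxymethyl member's reaction forwards, the 2-thienyl member's backwards.

From B3LYP/def2-SVP to B3LYP-D3(BJ)/def2-SVP, -8.7 kcal/mol is the shift of the 2-thienyl member's reaction energy and -8.2 kcal/mol that of the methoxymethyl member's; the difference reads -2.0 kcal/mol at B3LYP/def2-SVP and -1.5 kcal/mol at B3LYP-D3(BJ)/def2-SVP and so changes by 0.5 kcal/mol.

In this class, where 363 pairs of 281 reactions are counted, a pair's difference changes by a median of 0.3 kcal/mol, against 8.2 kcal/mol for a reaction energy alone, both as sizes; in eight pairs out of ten the change is 0.9 kcal/mol or less; for the 216 pairs that can be ranked at B3LYP/def2-SVP, the ranking at B3LYP-D3(BJ)/def2-SVP is the same in 176, reversed in none and too close to call in 40; this pair was itself counted.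

Looking ahead to the next pair of this class, take the difference as it stands at B3LYP/def2-SVP and use that value at B3LYP-D3(BJ)/def2-SVP: eight pairs out of ten stay within 0.9 kcal/mol; the lower member stays the lower in 176 of 216 pairs that can be ranked; for a single reaction energy the median shift is 8.2 kcal/mol, two times the difference's 0.3 kcal/mol or more; what is measured is the change of level, not the error of either level.

Held against that rule, this pair's difference changes by 0.5 kcal/mol, within the rule's 0.9 kcal/mol; the methoxymethyl member stays the lower member, at B3LYP/def2-SVP and at B3LYP-D3(BJ)/def2-SVP.

How often such an estimate holds was counted on some computed cases of the class; for further cases it may hold less often.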